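The question is what this step does to its bonds and how it stands within its class. In the drawing of `C[C@@:4]12C(C3CC3)=[CH:9][C@@H:7]([N:8]=[N:2]1)[N:6]=[N:5]2>>C[c:4]1c(C2CC2)[cH:9][cH:7][n:8][n:2]1.[N:6]#[N:5]`, a methyl group sits on C4, a hydrogen sits on C7, and the ring carbon bonded to C4 bears a cyclopropyl group, with C9, which carries a hydrogen, as its double-bond partner. As drawn, from left to right, this step is a retro-Diels-Alder loss of dinitrogen from the bicyclic adduct of an azine and an alkyne. The reactant `C[C@:4]12[N:2]=[N:8][C@H:7]([CH:9]=C1C1CC1)[N:6]=[N:5]2` is a bicycle with C4 and C7 as bridgeheads, joined by three bridges of two atoms each: N2 and N8, N5 and N6, and the carbon pair ending in C9. Each nitrogen bridge is drawn with a double bond. Two bonds break, C4-N5 and N6-C7, and no pair of atoms that stands apart in the reactant is bonded on the product side. The pair N5 and N6 is dinitrogen, `[N:6]#[N:5]`, with N5-N6 drawn as a triple bond. The other product, `C[c:4]1[n:2][n:8][cH:7][cH:9]c1C1CC1`, is a pyridazine, a six-membered ring with two neighbouring nitrogen atoms. In this ring C4-N2, C7-N8 and C7-C9 each gain double-bond character, and N8-N2 loses the double bond drawn in the reactant. C4 and C7 are stereocentres in the reactant; the product has none. The energies are electronic, in the gas phase; both levels are run on one set of geometries, from B3LYP-D3(BJ)/def2-SVP; reaction energies are differences between the separate, relaxed molecules of the two sides. For this step the calculation gives a reaction energy of -64.3 kcal/mol at B3LYP/def2-SVP and of -59.1 kcal/mol at B3LYP-D3(BJ)/def2-SVP: a shift of +5.2 kcal/mol. Among the 44 steps counted for this class, the median shift is +5.1 kcal/mol, with eight of ten between +5.0 kcal/mol and +5.3 kcal/mol; this step is among those counted and lies inside that span. For a further step of this class, the estimate of the reaction energy at B3LYP-D3(BJ)/def2-SVP is the value at B3LYP/def2-SVP plus 5.1 kcal/mol, give or take 0.2 kcal/mol, that span's farthest reach from its median; it is the shift's spread that the margin measures: how near either level comes to the true value is another matter. This step by the rule: -64.3 kcal/mol plus 5.1 kcal/mol comes to -59.2 kcal/mol; at B3LYP-D3(BJ)/def2-SVP the calculation gives -59.1 kcal/mol; the difference, 0.1 kcal/mol, is inside the margin.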